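A: Start with what the forecaster had. It was given the structures, the bonds that change, the level, the medium and the questions. It saw no energy, no length and no other number from the calculation.

B: Then give me the structures. What is the step as drawn?

A: Here it is: `COC(=O)[C:1]1=[CH:3][C@@H:6]2[C@H](C)[C@@H](Br)[C@H:2]1[O:7][C:5]2=O>>COC(=O)[C:1]1=[CH:2][C@H](Br)[C@@H](C)[CH:6]=[CH:3]1.O=[C:5]=[O:7]`.

B: Name it, then read the drawing.

A: The step drawn here, read from left to right, is a retro-Diels-Alder loss of carbon dioxide from the bicyclic adduct of a 2-pyrone and an alkene.

A: The reactant is a bicycle, a six-membered carbon ring bridged by a lactone. The ring carries an ester group, a bromine and a methyl group. The ester group stands on C1, the lactone oxygen O7 on C2, and the lactone carbonyl carbon C5 on C6. Two bonds break, C2-O7 and C6-C5. C6-C3 rises to a double bond, C1-C2 rises to a double bond, C3-C1 drops to a single bond and O7-C5 rises to a double bond. The products are carbon dioxide and a cyclohexadiene that keeps all three substituents.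

B: How high did the forecaster put the climb, in words?

A: The forecaster reasoned that the new carbon ring offered no large driving force to lower the barrier. It argued that the pull came mainly from forming carbon dioxide. The forecaster expected a barrier ordinary for a lactone losing carbon dioxide without such help.

B: And the two breaking bonds?

A: The forecaster judged the carbon-oxygen bond to be the weaker and the more polar of the two. It reasoned that the carbon-carbon bond would still stretch further on the way to the saddle point. That bond should be somewhat the longer of the two at the transition state, and both should be partly broken.

B: What about the position of the transition state along the path?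

A: The forecaster pictured the new double bonds as only partly developed. It also pictured the departing fragment as not yet linear. The forecaster concluded that the transition state would sit centrally.

B: Now the calculation. How high is the climb?

A: The level is ωB97M-V/def2-TZVP//B3LYP-D3(BJ)/def2-SVP in the gas phase and the energies are given in free energy (harmonic, 1 M), unless something else is named; a barrier is counted from the minimum at the reactant end of the path. Keeping the structures of the saddle point and of the minima on both sides as B3LYP-D3(BJ)/def2-SVP gave them, the barrier in free energy (harmonic, 1 M) above the minimum at the reactant end of the path in the gas phase is 30.4 kcal/mol at B3LYP-D3(BJ)/def2-SVP, 30.1 kcal/mol at B3LYP/6-31G(d), 29.9 kcal/mol at B3LYP-D3(BJ)/6-31G(d), 27.8 kcal/mol at B3LYP-D3(BJ)/def2-TZVP and 36.8 kcal/mol at ωB97M-V/def2-TZVP. The blind forecast of 31.0 kcal/mol for the barrier in free energy (harmonic, 1 M) above the minimum at the reactant end of the path at ωB97M-V/def2-TZVP//B3LYP-D3(BJ)/def2-SVP in the gas phase was 5.8 kcal/mol too low.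

B: Does the medium matter?

A: Going from the gas phase to the SMD (solvation model based on density) continuum model of acetonitrile at B3LYP-D3(BJ)/def2-SVP, in electronic energy, moves the barrier, counted from the reactant at its lowest located minimum, by 0.1 kcal/mol, which counts as about the same. Likewise, going from the gas phase to the SMD (solvation model based on density) continuum model of toluene at B3LYP-D3(BJ)/def2-SVP, in electronic energy, moves the barrier, counted from the reactant at its lowest located minimum, by 0.1 kcal/mol, which counts as about the same.

B: And over the whole step?

A: The two ends of the path are separated by a reaction energy in free energy (harmonic, 1 M) between the minima at the two ends of the path at ωB97M-V/def2-TZVP//B3LYP-D3(BJ)/def2-SVP in the gas phase that comes to -14.8 kcal/mol.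

B: Is the saddle point a clean one?

A: The optimised structure has a single imaginary frequency of 573i cm-1. C6-C5 makes up 69% of the stretching of the two breaking bonds in the imaginary mode. Along the path the bonds change in one stage.

B: Take the carbon-carbon bond now.

A: The path starts with C6-C5 at 1.53 Å at the reactant end of the path and reaches C6-C5 at 1.85 Å at the transition state. The forecast of 2.25 Å for C6-C5 was 0.40 Å too long.

B: And the carbon-oxygen bond?

A: Here the calculation has C2-O7 at 1.44 Å at the reactant end of the path, then C2-O7 at 2.10 Å at the transition state. The forecast of 2.05 Å for C2-O7 was 0.05 Å too short, which counts as a hit.

B: How far have the bonds come at that point?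

A: The bond orders are of Wiberg's kind, in the IAO basis and the charges are IAO charges, at B3LYP-D3(BJ)/def2-SVP. The saddle point carries a bond order of 0.52 for C6-C5 at the transition state and a bond order of 0.30 for C2-O7. Around the ring come a bond order of 1.33 for C6-C3, a bond order of 1.37 for C1-C2 and a bond order of 1.36 for C3-C1. C6-C5 has made 44% of its change in bond order, and C2-O7 has made 67% of its change in bond order. At the transition state, C2-O7 is further along than C6-C5. The two breaking bonds have made 55% of their change in bond order on average at the transition state. The blind forecast that the transition state would be central holds: the transition state is central.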